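The bonds that have to be made and broken are read off `CN(C)C(C)(C)[C:3](N)=[O:8].[H][H]>>CN(C)C(C)(C)[CH:3](N)[OH:8]`, with the atoms of the hydrogen molecule here called Ha and Hb: C3-Ha and O8-Hb are new bonds, and Hb-Ha is lost. A class means here the same pattern of bonds that form, break or change their order, between the same elements; its members are steps of two public data sets, computed anew. The organic reactant, `CN(C)C(C)(C)[C:3](N)=[O:8]`, is a primary amide. Its carbonyl carbon C3 is double-bonded to O8 and bears an unsubstituted amino group. The third substituent on C3 is a quaternary carbon that carries two methyl groups and a dimethylamino group, and this carbon separates the dimethylamino nitrogen from C3. The other reactant, `[H][H]`, is the hydrogen molecule, in which Hb and Ha are joined by a single bond. The reaction as drawn holds no catalyst and no further molecule, and no atom in it has a formal charge. The two hydrogen atoms of the molecule end on the two atoms of one carbonyl group: Ha on carbon C3 and Hb on oxygen O8. The reacting atoms are these four, C3, O8, Hb and Ha, and at the saddle point they form a ring of four atoms. The amino group, the quaternary carbon and its substituents keep the connections they have as drawn, and none of their bonds stands among those that change. C3-O8 drops to a single bond. In the product, `CN(C)C(C)(C)[CH:3](N)[OH:8]`, C3 bears four single bonds, to Ha, O8, the amino nitrogen and the quaternary carbon, and O8 is the oxygen of a hydroxyl group that holds Hb. Counted from the separated molecules: electronic energies, gas phase, geometries from B3LYP-D3(BJ)/def2-SVP throughout. From B3LYP/def2-SVP to B3LYP-D3(BJ)/def2-SVP this step's barrier goes from 71.7 kcal/mol to 68.8 kcal/mol: by -2.9 kcal/mol. Eight of ten of the 44 steps of its class computed alike show a move between -2.7 kcal/mol and -1.7 kcal/mol, with a median of -2.2 kcal/mol: this step lies under the lower end of that span. The barrier at B3LYP/def2-SVP with the class's median added came within 0.5 kcal/mol of the barrier at B3LYP-D3(BJ)/def2-SVP in eight of ten or more of these steps: allow for as much on a next step of the class. For this step the sum is 69.5 kcal/mol and the barrier at B3LYP-D3(BJ)/def2-SVP 68.8 kcal/mol: 0.7 kcal/mol apart, outside the allowance; taken as it is, the barrier at B3LYP/def2-SVP misses that at B3LYP-D3(BJ)/def2-SVP by 2.9 kcal/mol; this step is itself among the 44 steps counted.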